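The bonds to be made and broken carry their atom labels in `O=[C:5]([CH:1]=[N+:3]=[N-:6])[CH2:7]C1CC1>>[N:6]#[N:3].O=[C:5]=[CH:1][CH2:7]C1CC1`: C7-C1 forms, C7-C5 and C1-N3 break. As drawn, from left to right, this step is a Wolff rearrangement. The reactant `[N-:6]=[N+:3]=[CH:1][C:5](=O)[CH2:7]C1CC1` is a diazo ketone: C5 is a carbonyl carbon bonded to C1 and C7, and C1 bears one hydrogen and the diazo unit of N3 and N6, with the positive formal charge on N3 and the negative one on N6. C7 is a methylene carbon bearing a cyclopropyl group, and it passes from C5 to C1. Two products stand on the right. One is dinitrogen, `[N:6]#[N:3]`, in which N3-N6, drawn double in the reactant, is drawn triple and carries no formal charge. The other is the ketene `O=[C:5]=[CH:1][CH2:7]C1CC1`, in which C5-C1 rises to a double bond; C5 is bonded to oxygen and C1 alone, and C1 bears its hydrogen and C7. Electronic energies in the gas phase are used throughout; a reaction energy is the difference between the separate, relaxed molecules of the two sides; the geometries come from B3LYP-D3(BJ)/def2-SVP and stay the same at both levels. At B3LYP-D3(BJ)/def2-SVP this step's reaction energy is -22.2 kcal/mol; at ωB97M-V/def2-TZVP it is -33.3 kcal/mol: the reaction energy shifts by -11.1 kcal/mol. Over 110 counted steps of this class, shifts run from -12.1 kcal/mol to -10.9 kcal/mol in eight cases of ten, with a median of -11.2 kcal/mol; this step, one of those counted, lies inside that span. For a further step in this class, the class's rule gives that step's reaction energy at ωB97M-V/def2-TZVP as the one at B3LYP-D3(BJ)/def2-SVP less 11.2 kcal/mol; 0.9 kcal/mol is the margin, as far as that span reaches from the median; the margin tells how well the one level can stand in for the other in this class, not how accurate either is. For this step the rule yields -22.2 kcal/mol less 11.2 kcal/mol, that is -33.4 kcal/mol; the value computed at ωB97M-V/def2-TZVP is -33.3 kcal/mol, 0.1 kcal/mol away, inside the margin.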